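The groups at the reacting atoms can be read from the two drawings. In `C/[CH:6]=[CH:8]\CO`, a methyl group sits on C6 and a hydroxymethyl group on C8, cis to each other across the double bond. In `[CH:5]#[N+:9][NH-:4]`, C5 and N4 each carry one hydrogen, N9 stands between them with a formal positive charge, and N4 bears a formal negative charge. The product as drawn is `C[C@@H:6]1[NH:4][N:9]=[CH:5][C@@H:8]1CO`. As drawn, from left to right, this step is a 1,3-dipolar cycloaddition of a nitrile imine to an alkene. Two bonds form, C5-C8 and N4-C6, each joining an end of the three-atom chain to an alkene carbon. C8-C6 drops to a single bond. The triple bond C5-N9 becomes a double bond, and the formal charges on N9 and N4 are gone in the product. The new ring has five atoms, with N4 and N9 adjacent. C6 and C8 are stereocentres in the product as drawn. Every structure stays as optimised in the gas phase; a solvent model changes the energy alone; all barriers rest on electronic energies from B3LYP-D3(BJ)/def2-SVP; each barrier stands above the separated molecules. The barrier of this step is 4.0 kcal/mol in the gas phase, 5.5 kcal/mol in a conductor-like polarizable continuum model of toluene; the shift with the change of medium is +1.5 kcal/mol. In the class as counted, 217 steps, the median shift of the barrier is +1.2 kcal/mol; eight of ten lie between +0.8 kcal/mol and +1.7 kcal/mol; this step, itself counted, lies within that span. For a further step that belongs to this class, the barrier in the conductor-like model of toluene is estimated as the one in the gas phase plus 1.2 kcal/mol; the margin that goes with the estimate is 0.5 kcal/mol, the farthest that the span runs from its median; what the margin covers is the shift's spread among the counted steps, not a model's error. With this step's own numbers the rule reads 4.0 kcal/mol plus 1.2 kcal/mol, or 5.2 kcal/mol; the calculation in the conductor-like model of toluene gives 5.5 kcal/mol; the gap, 0.3 kcal/mol, lies inside the margin; with nothing added the gap would be 1.5 kcal/mol.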